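The forecaster had the drawn structures, the list of bonds that change, the level, the medium and the question, and it had no number of the calculation: no energy, no length, no bond order. This is the reaction it saw: `[CH2:3]=[O+:6][O-:8].CS[C:1](C)=[CH2:2]>>CS[C@:1]1(C)[O:8][O:6][CH2:3][CH2:2]1`. As drawn, from left to right, this step is a 1,3-dipolar cycloaddition of a carbonyl oxide to an alkene. Partner A is `[CH2:3]=[O+:6][O-:8]`, which bears C3, O6 and O8, and partner B is `[CH2:2]=[C:1](C)SC`, which bears C1 and C2.

Read the drawing atom by atom. In partner A, the carbon C3 is double-bonded to the middle oxygen O6, which carries a formal plus charge, and O6 is joined to the end oxygen O8, which carries a formal minus charge. In partner B, C1 and C2 share a double bond. C1 bears a methyl group and a methylthio group, and C2 is a bare methylene end. The new bonds are C3-C2 and O8-C1. C3-O6 drops to a single bond, and C2-C1 drops to a single bond. The product is a five-membered ring with two oxygens side by side, and the sulfur stays outside the ring.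

From this drawing the forecaster reasoned toward a picture of the step. The forecaster reasoned that C1 would carry positive charge best, with the sulfur sharing it. It reasoned that C2 would be the electron-rich end of the double bond, and that C3 would be the electrophilic end of the dipole. The forecaster expected C3-C2 to be clearly shorter than O8-C1 at the transition state. The forecaster judged the dipole very reactive and the sulfur-bearing alkene an excellent partner. It expected a low barrier above the separated molecules. It also expected an early transition state with long forming bonds.

Now the calculation, beginning with the height of the step. Unless something else is named, an energy here is an electronic energy with zero-point energy at ωB97M-V/def2-TZVP on geometries from B3LYP-D3(BJ)/def2-SVP in the gas phase, and a barrier is counted from the separated molecules. The calculation arrives at a barrier of 1.8 kcal/mol in electronic energy with zero-point energy above the complex of the two partners at ωB97M-V/def2-TZVP//B3LYP-D3(BJ)/def2-SVP in the gas phase. From the other starting point, the figure stands as a barrier of -5.7 kcal/mol in electronic energy with zero-point energy above the separated molecules at ωB97M-V/def2-TZVP//B3LYP-D3(BJ)/def2-SVP in the gas phase. The blind forecast of 2.5 kcal/mol for the barrier in electronic energy with zero-point energy above the separated molecules at ωB97M-V/def2-TZVP//B3LYP-D3(BJ)/def2-SVP in the gas phase lies 8.2 kcal/mol over the calculated value. The minus sign means that the saddle point lies below the separated molecules, which first bind to a complex 7.5 kcal/mol below them. The whole step comes with a reaction energy in electronic energy with zero-point energy between the separate, relaxed molecules of the two sides at ωB97M-V/def2-TZVP//B3LYP-D3(BJ)/def2-SVP in the gas phase that comes to -68.3 kcal/mol.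

Next comes the structure at the top of the climb. The transition state has a single imaginary frequency of 155i cm-1. C3-C2 makes up 71% of the stretching of the two forming bonds in the imaginary mode, and O8-C1 makes up 29% of the stretching of the two forming bonds in the imaginary mode.

Then the lengths, one bond at a time. The finished ring has C3-C2 measuring 1.54 Å at the product end of the path, and the transition state has C3-C2 measuring 2.41 Å at the transition state. The forecast of 2.20 Å for C3-C2 is 0.21 Å shorter than the calculated value. In the same way, the finished ring has O8-C1 measuring 1.42 Å at the product end of the path, and the transition state has O8-C1 measuring 2.74 Å at the transition state. The forecast of 2.45 Å for O8-C1 is 0.29 Å shorter than the calculated value.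

What does it cost to bring the two molecules into this shape? The electronic distortion energy of partner A at B3LYP-D3(BJ)/def2-SVP in the gas phase, 2.5 kcal/mol, and that of partner B, 2.2 kcal/mol, are about the same. Against that cost stands an electronic interaction energy of -15.3 kcal/mol between the two distorted partners at the transition state at B3LYP-D3(BJ)/def2-SVP in the gas phase.

The last question concerns the look of the transition state. By bond order is meant the Wiberg bond order in the IAO basis, by charge the IAO charge, at B3LYP-D3(BJ)/def2-SVP. For the two new bonds, the calculation has a C3-C2 bond order of 0.20 at the transition state and an O8-C1 bond order of 0.10. The two old double bonds stand at a C3-O6 bond order of 1.46 and a C2-C1 bond order of 1.68. C3-C2 has made 18% of its change in bond order, and O8-C1 has made 9% of its change in bond order. On average the two forming bonds stand at 14% of their change in bond order, and the pair comes with a synchronicity of 0.68 at the transition state. The blind forecast that the transition state would be early holds: the transition state is early.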